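Which bonds have to be made and broken in `COC(=O)Oc1cccc[c:2]1[O:6]/[C:7](C)=[N:1]/C>>COC(=O)Oc1cccc[c:2]1[N:1](C)[C:7](C)=[O:6]`? C2-N1 forms and C2-O6 breaks. The step drawn here, read from left to right, is a Chapman rearrangement.

The molecule on the left is an aryl imidate. Its benzene ring bears two oxygen substituents on neighbouring carbons. One of these oxygens is O6, bonded to the ring at C2 and on its other side to C7. C7 carries a methyl group and is double-bonded to N1. N1 has two partners on this side, C7 and a methyl carbon. The other ring oxygen belongs to a methyl carbonate group, whose central carbon carries a carbonyl oxygen and a methoxy group.

The molecule on the right is an aryl amide and an isomer of the imidate. N1 has three carbon partners here: C2 of the ring, C7 and its methyl carbon. C7 carries a methyl group, N1 and O6, and O6 is bonded to C7 alone, as a carbonyl oxygen. The ring carbon next to C2 carries the methyl carbonate group.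

O6-C7 rises to a double bond, and C7-N1 drops to a single bond. C2 bears no hydrogen on either side. One of its ring neighbours carries the oxygen of the carbonate group, and the other carries a hydrogen.

One set of geometries, optimised at B3LYP-D3(BJ)/def2-SVP, serves both levels; the comparison is of electronic energies in the gas phase; by reaction energy is meant the difference between the reactant and the product, each at its lowest located minimum. From B3LYP-D3(BJ)/def2-SVP to ωB97M-V/def2-TZVP this step's reaction energy goes from -23.3 kcal/mol to -21.0 kcal/mol, a shift of +2.3 kcal/mol. Among the 151 steps counted for this class, the same change of level shifts the reaction energy by +1.2 kcal/mol in the median, by 0.0 kcal/mol to +2.1 kcal/mol in eight of ten; this step is among those counted and lies over that span. For a further step of this class, add 1.2 kcal/mol to its reaction energy at B3LYP-D3(BJ)/def2-SVP to estimate the one at ωB97M-V/def2-TZVP, give or take 1.2 kcal/mol (how far the span above reaches from its median); it is the shift's spread that the margin measures: how near either level comes to the true value is another matter. Worked on this step, -23.3 kcal/mol plus 1.2 kcal/mol makes -22.1 kcal/mol; the value computed at ωB97M-V/def2-TZVP is -21.0 kcal/mol; the difference, 1.1 kcal/mol, is inside the margin; since the margin is the span's longer side, a step beyond the end nearer the median can still lie inside it.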